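How high is the barrier in `C[C:9]1=[C:3](C(F)(F)F)[CH2:6][O:5][S@@:2](=O)[CH2:1]1>>C[C:9]([C:3](C(F)(F)F)=[CH2:6])=[CH2:1].O=[S:2]=[O:5]`, and what does its transition state look like?

Let us start with what the forecaster could see and what it could not. It had the drawn structures and the bonds that change, and it saw no number of the calculation. You can read the same drawing. Walk round the reactant `C[C:9]1=[C:3](C(F)(F)F)[CH2:6][O:5][S@@:2](=O)[CH2:1]1`: C1 is a methylene carbon bonded to S2, S2 carries an extra oxygen and is bonded to O5, O5 is bonded to the methylene carbon C6, C6 is bonded to C3, C3 is double-bonded to C9, and C9 closes the six-membered ring by its bond to C1. C3 bears the trifluoromethyl group and C9 bears the methyl group. On the right of the arrow stand two molecules, the diene `[CH2:1]=[C:9](C)[C:3](=[CH2:6])C(F)(F)F` and sulfur dioxide `O=[S:2]=[O:5]`. To get there, two bonds must break, C1-S2 and C6-O5. In the same step C1-C9 and C3-C6 each rise to a double bond, C9-C3 drops to a single bond, and O5-S2 rises to a double bond.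

As drawn, from left to right, this step is a retro-hetero-Diels-Alder loss of sulfur dioxide from a sultine to a diene.

The forecaster reasoned that the methyl group on C9 would push a little electron density into the forming diene. It expected the trifluoromethyl group on C3 to lower the barrier as well. Both groups should then leave the barrier below that of an unsubstituted sultine. The forecaster judged that loss of sulfur dioxide from this ring should be roughly thermoneutral to mildly endothermic in electronic energy. From this the forecaster inferred that the transition state should sit near the midpoint of the path. The forecaster pictured the carbon-sulfur bond as long and soft in the reactant. It expected C1-S2 to be the longer of the two breaking bonds at the transition state. The forecaster reasoned that O5 was about to become a strongly double-bonded oxygen on sulfur, and it expected that to stretch C6-O5 strongly. The forecaster guessed one figure for the barrier and one length for each of these two bonds.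

Take the height of the climb: here the level is ωB97M-V/def2-TZVP//B3LYP-D3(BJ)/def2-SVP in the gas phase, energies are told in electronic energy and a barrier is measured from the reactant at its lowest located minimum, save where something else is named. Keeping the structures of the saddle point and of the minima on both sides as B3LYP-D3(BJ)/def2-SVP gave them, the barrier in electronic energy above the reactant at its lowest located minimum in the gas phase is 18.6 kcal/mol at B3LYP-D3(BJ)/def2-SVP, 15.5 kcal/mol at B3LYP-D3(BJ)/def2-TZVP, 27.6 kcal/mol at M06-2X/6-31G(d), 24.4 kcal/mol at M06-2X/def2-TZVP and 24.1 kcal/mol at ωB97M-V/def2-TZVP. The blind forecast of 24.0 kcal/mol for the barrier in electronic energy above the reactant at its lowest located minimum at ωB97M-V/def2-TZVP//B3LYP-D3(BJ)/def2-SVP in the gas phase lies 0.1 kcal/mol under the calculated value and counts as a hit.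

Counting the whole step from reactant to products, the calculation arrives at a reaction energy of 7.0 kcal/mol in electronic energy between the separate, relaxed molecules of the two sides at ωB97M-V/def2-TZVP//B3LYP-D3(BJ)/def2-SVP in the gas phase.

Now look at the saddle point itself, beginning with the carbon-sulfur bond. The calculation sets a C1-S2 distance of 1.90 Å at the reactant end of the path beside a C1-S2 distance of 2.33 Å at the transition state. The forecast of 2.35 Å for C1-S2 is 0.02 Å longer than the calculated value and counts as a hit.

The carbon-oxygen bond comes next, and the optimised structures have a C6-O5 distance of 1.44 Å at the reactant end of the path and a C6-O5 distance of 1.94 Å at the transition state. The forecast of 2.05 Å for C6-O5 is 0.11 Å longer than the calculated value and counts as a hit.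

Distances are one measure of the saddle point and bond orders are another: by bond order is meant the Wiberg bond order in the IAO basis, by charge the IAO charge, at B3LYP-D3(BJ)/def2-SVP. The bond order of C1-S2 at the transition state, 0.39, and that of C6-O5, 0.42, are about the same. The carbon frame of the diene carries a C1-C9 bond order of 1.41 at the transition state, a C3-C6 bond order of 1.39 and a C9-C3 bond order of 1.34. On the sulfur side stands an O5-S2 bond order of 1.11.

Charges can be read at the four atoms of the breaking bonds. C1 goes with a charge of -0.41 e on C1 at the reactant end of the path and a charge of -0.35 e on C1 at the transition state. S2 has a charge of 1.25 e on S2 at the reactant end of the path and a charge of 1.26 e on S2 at the transition state. C6 has a charge of -0.07 e on C6 at the reactant end of the path and a charge of -0.11 e on C6 at the transition state. O5 has a charge of -0.55 e on O5 at the reactant end of the path and a charge of -0.66 e on O5 at the transition state.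

How far along the path is this point? C1-S2 stands at 54% of its change in bond order, and C6-O5 stands at 55% of its change in bond order. On average the two breaking bonds stand at 55% of their change in bond order. At the transition state, C6-O5 and C1-S2 are about equally far along, with a synchronicity of 0.99 at the transition state. The path runs in one stage. The blind forecast that the transition state would be central holds: the transition state is central.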